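Study notes on one step. The forecaster could see the drawn structures, the bonds that change, the level, the medium and what was asked; it could see no number from the calculation.

The step as drawn: `C[Si](C)(C)O[C@H]1C[C@@H:2]2[N:8]=[N:3][C@@:6]1(C)[N:5]=[N:9]2>>C[Si](C)(C)O[C@H]1C[CH:2]=[N:8][N:3]=[C:6]1C.[N:9]#[N:5]`. As drawn, from left to right, this step is a retro-Diels-Alder loss of dinitrogen from the bicyclic adduct of an azine and an alkene.

Reading the reactant: C2 and C6 are the two bridgeheads, and three two-atom bridges join them. One bridge is N3 and N8, doubly bonded to each other. Another is N5 and N9, also doubly bonded. The third is a methylene next to C2 and a carbon next to C6 that bears the trimethylsilyloxy group. C6 carries a methyl group and C2 a hydrogen.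

Two bonds break, C6-N5 and N9-C2, and N5 and N9 leave as dinitrogen, with N5-N9 rising to a triple bond. What remains is a six-membered ring of C2, N8, N3, C6 and the two bridge carbons. In that ring C6-N3 and C2-N8 rise to double bonds, and N8-N3 drops to a single bond.

What should the saddle point look like? The forecaster reasoned that the driving force would be enormous because the products would contain dinitrogen and a ring with added conjugation. It concluded that the transition state would be early, ahead of the midpoint of the path. The breaking bonds should be stretched only moderately at that point, with the cage still recognisable. The forecaster thought that C6 would stabilise partial positive or radical character better because of its methyl group. It expected C6-N5 to be slightly longer than N9-C2 at the saddle point. The forecaster reasoned that a cage of this kind should lose dinitrogen readily with a barrier to match.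

Now the calculation, beginning with the geometry. The saddle point has a single imaginary frequency of 523i cm-1. C6-N5 makes up 46% of the stretching of the two breaking bonds in the imaginary mode, and N9-C2 makes up 54% of the stretching of the two breaking bonds in the imaginary mode.

Take the methyl-bearing bridgehead: the optimised structures have C6-N5 measuring 1.48 Å at the reactant end of the path and C6-N5 measuring 1.81 Å at the transition state. The forecast of 2.15 Å for C6-N5 came out 0.34 Å too long.

At the other bridgehead, the calculation has N9-C2 measuring 1.48 Å at the reactant end of the path and N9-C2 measuring 1.80 Å at the transition state. The forecast of 2.05 Å for N9-C2 came out 0.25 Å too long.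

Bond orders come next. The charges are IAO charges and the bond orders are of Wiberg's kind, in the IAO basis, at B3LYP-D3(BJ)/def2-SVP. The bond order of C6-N5 at the transition state, 0.55, and that of N9-C2, 0.57, are about the same. The bonds that stay in the ring show a bond order of 1.25 for C6-N3 at the transition state, a bond order of 1.28 for C2-N8 and a bond order of 1.54 for N8-N3. The leaving bridge has a bond order of 2.34 for N5-N9.

How far have the breaking bonds come? C6-N5 has covered 42% of the way to its product bond order, and N9-C2 has covered 41% of the way to its product bond order. On average the two breaking bonds stand at 42% of their change in bond order. C6-N5 and N9-C2 are about equally far along at the transition state, and along the path C6-N5 and N9-C2 change together. Along the path the bonds change in one stage.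

Where on the path does the saddle point sit? The blind forecast that the transition state would be early does not hold: the transition state is central.

That leaves the energies. Energies are given in free energy (harmonic, 1 M) at M06-2X/def2-TZVP//B3LYP-D3(BJ)/def2-SVP in the gas phase, unless something else is named, and a barrier is counted from the minimum at the reactant end of the path. The whole step comes with a reaction energy of -47.6 kcal/mol in free energy (harmonic, 1 M) between the minima at the two ends of the path at M06-2X/def2-TZVP//B3LYP-D3(BJ)/def2-SVP in the gas phase. For the climb to the saddle point, the calculation has an 8.3 kcal/mol barrier in free energy (harmonic, 1 M) above the minimum at the reactant end of the path at M06-2X/def2-TZVP//B3LYP-D3(BJ)/def2-SVP in the gas phase. The blind forecast of 13.0 kcal/mol for the barrier in free energy (harmonic, 1 M) above the minimum at the reactant end of the path at M06-2X/def2-TZVP//B3LYP-D3(BJ)/def2-SVP in the gas phase came out 4.7 kcal/mol too high.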